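`C[C:6](C)=[C:3]=O.CC[C:4]#[C:2]C`

Note to self on this one: look at what hangs on the reacting carbons before anything else. In the ketene, C6 carries two methyl groups and is double-bonded to C3, the central carbon of the chain. C3 carries only the oxygen beyond that, through a carbon-oxygen double bond. In the alkyne, C2 bears a methyl group and C4 an ethyl group, and these two carbons share the triple bond. The reaction as drawn: `C[C:6](C)=[C:3]=O.CC[C:4]#[C:2]C>>CC[C:4]1=[C:2](C)[C:3](=O)[C:6]1(C)C`. The step drawn here, read from left to right, is a [2+2] cycloaddition of a ketene with an alkyne to a cyclobutenone.

Four carbons take part, two from each molecule. The alkyne's two ends carry different groups, so it can add to the ketene in two orientations, and the one drawn here puts the ethyl end on the carbon with the two methyl groups. Two bonds form, and both run between the partners. C6-C4 forms between the dimethyl carbon of the ketene and the ethyl-bearing carbon of the alkyne. C3-C2 forms between the carbonyl carbon of the ketene and the methyl-bearing carbon of the alkyne. Nothing breaks off: no atom leaves, no hydrogen moves, and the product holds every atom of both molecules. Within the ketene, C6-C3 drops to a single bond. Within the alkyne, C2-C4 drops from a triple to a double bond.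

What is new in the product is a four-membered carbon ring. C6 is now a saturated ring carbon with its two methyl groups, C3 is a ring ketone carbon with its oxygen, and C2 and C4 hold their methyl and ethyl groups on the ring double bond.

Gas phase, electronic energies, barriers from the separated molecules; the geometries come from B3LYP-D3(BJ)/def2-SVP. From B3LYP/def2-SVP to B3LYP-D3(BJ)/def2-SVP this step's barrier goes from 25.2 kcal/mol to 16.9 kcal/mol: by -8.3 kcal/mol. Among the 33 steps of its class computed alike the median move is -6.1 kcal/mol; between -8.1 kcal/mol and -4.7 kcal/mol lie eight of ten: this step lies under the lower end of that span. What to allow for on a next step of this class computed alike: 2.0 kcal/mol around the barrier at B3LYP/def2-SVP with the class's median added, as in eight of ten or more of these steps. For this step the sum is 19.1 kcal/mol and the barrier at B3LYP-D3(BJ)/def2-SVP 16.9 kcal/mol: 2.2 kcal/mol apart, outside the allowance; with nothing added the two barriers lie 8.3 kcal/mol apart; this step is one of the 33 steps counted.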